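`CC(C)[C:7]#[N+:1][O-:4].c1ccc([C:5]#[CH:9])nc1>>CC(C)[c:7]1[n:1][o:4][cH:9][c:5]1-c1ccccn1`

`CC(C)[C:7]#[N+:1][O-:4].FC(F)(F)[C:5]#[CH:9]>>CC(C)[c:7]1[n:1][o:4][cH:9][c:5]1C(F)(F)F`

Each of the two reactions drawn here, read from left to right, is a 1,3-dipolar cycloaddition of a nitrile oxide to an alkyne.

What stays the same in the 2-pyridyl member and the trifluoromethyl member is the nitrile oxide: an isopropyl group on C7, C7 triple-bonded to N1, and N1 carrying O4, with a formal plus charge on N1 and a formal minus charge on O4. The partner in each case is a terminal alkyne, C5 triple-bonded to C9, with a hydrogen on C9. The bond work is the same as well. Two new bonds form, C7-C5 and O4-C9, and these close a ring of five atoms. C7-N1 is drawn triple in the nitrile oxide and double in the product, and C5-C9 is drawn triple in the alkyne and double in the product. The one change is the group on C5, an atom that gains a bond. In the 2-pyridyl member that group is a pyridine ring, joined to C5 through the ring carbon next to the ring nitrogen. In the trifluoromethyl member it is a carbon carrying three fluorines. Each product is an isoxazole, with the ring running C7, N1, O4, C9, C5, the isopropyl group on C7, a hydrogen on C9 and the changed group on C5.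

The numbers compared are electronic energies in the gas phase; two barriers that lie 1.0 kcal/mol or less apart count as too close to call; for either member a barrier is the height above the separated molecules; both levels use one set of geometries, optimised at B3LYP-D3(BJ)/def2-SVP.

At M06-2X/def2-TZVP the calculation gives 15.2 kcal/mol for the 2-pyridyl member and 12.5 kcal/mol for the trifluoromethyl member, a gap of 2.7 kcal/mol with the trifluoromethyl member as the lower.

For the 2-pyridyl member the barrier at ωB97M-V/def2-TZVP is 11.8 kcal/mol, for the trifluoromethyl member it is 9.5 kcal/mol, a gap of 2.3 kcal/mol with the trifluoromethyl member as the lower.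

Set against M06-2X/def2-TZVP, ωB97M-V/def2-TZVP moves the 2-pyridyl member's barrier by -3.4 kcal/mol and the trifluoromethyl member's by -3.0 kcal/mol; taken as the trifluoromethyl member's barrier less the 2-pyridyl member's, the gap is -2.7 kcal/mol at M06-2X/def2-TZVP and -2.3 kcal/mol at ωB97M-V/def2-TZVP, a move of 0.4 kcal/mol.

Across 343 counted pairs of 235 reactions in this class, by size, the median move is 3.1 kcal/mol for a barrier and 0.2 kcal/mol for a gap, and eight gaps of ten move by 0.5 kcal/mol or less; 170 of the pairs have a gap that is called at M06-2X/def2-TZVP: at ωB97M-V/def2-TZVP the order is kept in 153 of these, turned round in none and too close to call in 17; the class's count takes in this pair too.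

Where a further pair of the class comes in, what the gap is at M06-2X/def2-TZVP serves as the estimate at ωB97M-V/def2-TZVP, and eight of ten stay within 0.5 kcal/mol of that; a barrier by itself moves by 3.1 kcal/mol in the median, at least twice as far as a gap (0.2 kcal/mol); the 0.5 kcal/mol comes from the spread of the gaps' moves and says nothing of the error of either level.

The gap of this pair moves by 0.4 kcal/mol, which lies within the 0.5 kcal/mol that covers eight cases of ten; the order of the two holds, with the trifluoromethyl member the lower at M06-2X/def2-TZVP as at ωB97M-V/def2-TZVP.

How often such an estimate holds was counted on some computed cases of the class; for further cases it may hold less often.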